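`CC(C)(C)/[N:2]=[CH:8]/[CH:1]=[N+:9]=[N-:6]`

Which bonds must be made and broken, from N2 to N6 and along the chain between them? Read them off the drawing: `CC(C)(C)/[N:2]=[CH:8]/[CH:1]=[N+:9]=[N-:6]>>CC(C)(C)[n:2]1[cH:8][cH:1][n:9][n:6]1`. As drawn, from left to right, this step is a ring closure of an alpha-diazoimine to a 1,2,3-triazole. Start with the reactant. N2 carries a tert-butyl group and is double-bonded to C8, C8 is singly bonded to C1, and C1 is the carbon of the diazo group, with N9 in the middle bearing the formal positive charge and N6 at the end bearing the formal negative charge. C8 and C1 each carry one hydrogen. What has to be made? N2-N6 forms, joining the two ends of the chain, and no bond breaks outright. In a drawing with localised bonds, N2-C8 and C1-N9 drop to single bonds and C8-C1 rises to a double bond. The product has no formal charges. It is a five-membered ring of three nitrogens and two carbons. One level serves throughout, B3LYP-D3(BJ)/def2-SVP, and the energies are electronic; a barrier is counted from the reactant at its lowest located minimum; the geometries are those optimised in the gas phase, and a solvent model enters by single-point energies on them. For this step a barrier of 6.9 kcal/mol in a conductor-like polarizable continuum model of acetonitrile stands beside one of 6.3 kcal/mol in the SMD (solvation model based on density) continuum model of acetonitrile, and the shift is -0.6 kcal/mol. Taking the 92 counted steps of the class together, the same change of model shifts the barrier by -0.6 kcal/mol in the median, and by -0.7 kcal/mol to -0.4 kcal/mol in eight of ten; this step belongs to those counted and lies within that span. Should a further step of the class come up, the class's rule gives that step's barrier in the SMD model of acetonitrile as the one in the conductor-like model of acetonitrile less 0.6 kcal/mol, plus or minus 0.2 kcal/mol (so far does the span reach from its median); no error of a continuum model is in that margin, only the spread of the shift. Put to this step, the rule gives 6.9 kcal/mol less 0.6 kcal/mol, or 6.3 kcal/mol: to the tenth the barrier computed in the SMD model of acetonitrile; with nothing taken off the gap would be 0.6 kcal/mol.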